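Start at the reactant end, with every bond still as drawn, and take stock of what is certain. The reactant is `[H]/N=C\[C:2](N)=[C:6](\[CH:8]=O)[NH2:4]`. Here C2 and C6 are joined by a double bond, C6 carries the amino nitrogen N4 and the formyl carbon C8, and C2 carries an amino group of its own and the imine arm. The product is `[H]/N=C\[C:2](N)([CH:8]=O)[C-:6]=[NH2+:4]`. In it the formyl group stands on C2, and C6 is drawn with a negative formal charge next to a positively charged N4.

What has to happen can be read from the two drawings. C2-C8 forms. C6-C8 breaks. C6-C2 drops to a single bond, and C6-N4 rises to a double bond. The formyl carbon moves from one carbon to its neighbour, so the reacting atoms C2, C6 and C8 form a ring of three atoms at the transition state.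

That is all the drawings tell. Three things remain open. Does C8 let go of C6 and then attach to C2, or do both changes run side by side? Where on the path does the transition state lie? How high is the barrier?

None of this can be asked without a measure, so two conventions come in now. For the bonds, by bond order is meant the Wiberg bond order in the IAO basis. For the energies, the level is B3LYP-D3(BJ)/def2-SVP in the gas phase and the energies are given in electronic energy, unless something else is named; a barrier is counted from the minimum at the reactant end of the path.

The place to look at is the formyl carbon and its two partners. In the calculation, at 1% of the stretch of the path in which the bonds change the electronic energy at B3LYP-D3(BJ)/def2-SVP in the gas phase is 26.6 kcal/mol above the minimum at the reactant end of the path, with C2-C8 at 2.27 Å (bond order 0.09), C6-C8 at 1.47 Å (1.09).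

What must be known next is the sequence of the two changes at C8. On that question, along the path C2-C8 and C6-C8 change together.

Then the position of the top. The computed path shows that the transition state lies at 66% of the stretch of the path in which the bonds change.

Now the height. The migration of the formyl group meets a 61.2 kcal/mol barrier in electronic energy above the minimum at the reactant end of the path at B3LYP-D3(BJ)/def2-SVP in the gas phase. A sceptic asks whether a second method gives another value on the same geometries; it returns a 57.1 kcal/mol barrier in electronic energy above the minimum at the reactant end of the path at ωB97M-V/def2-TZVP//B3LYP-D3(BJ)/def2-SVP in the gas phase.

One thing is left to check: where C8 stands between its two partners at the product end, and what the energy is there. The calculation finds that at 99% of the stretch of the path in which the bonds change the electronic energy at B3LYP-D3(BJ)/def2-SVP in the gas phase is 53.0 kcal/mol above the minimum at the reactant end of the path, with C2-C8 at 1.57 Å (bond order 0.86), C6-C8 at 2.21 Å (0.07).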